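In `[N-:6]=[N+:8]=[O:2].COc1ccccc1C[C:4]#[CH:3]>>COc1ccccc1C[c:4]1[n:6][n:8][o:2][cH:3]1`, the bonds that have to be made are O2-C3 and N6-C4, and no bond is drawn as broken outright. The step drawn here, read from left to right, is a 1,3-dipolar cycloaddition of nitrous oxide to an alkyne. Nitrous oxide, `[N-:6]=[N+:8]=[O:2]`, is drawn as a chain of three atoms joined by double bonds: O2 stands at one end, N6 at the other end bears the formal negative charge, and the middle atom N8 bears the formal positive charge. The alkyne, `[CH:3]#[C:4]Cc1ccccc1OC`, has its triple bond between C3 and C4. C3 is the terminal carbon and bears one hydrogen. C4 bears a methylene group, which links it to a benzene ring with a methoxy group on the ring carbon next to the point of attachment. The oxygen end of the chain goes to the terminal carbon, and the nitrogen end goes to the substituted carbon. The product, `COc1ccccc1C[c:4]1[cH:3][o:2][n:8][n:6]1`, contains a new five-membered ring of O2, N8, N6, C4 and C3, in which the formal charges are gone, C3 keeps its hydrogen and C4 keeps the methylene group. Barriers from the separated molecules, in electronic energy, in the gas phase, on geometries optimised at B3LYP-D3(BJ)/def2-SVP. From B3LYP-D3(BJ)/def2-SVP to ωB97M-V/def2-TZVP this step's barrier goes from 22.6 kcal/mol to 27.9 kcal/mol: by +5.3 kcal/mol. For that change the class's median is +5.5 kcal/mol over 119 steps computed alike; eight of ten lie between +5.1 kcal/mol and +5.8 kcal/mol; this step lies inside that span. For a next step of this class computed alike, add the class's median to its barrier at B3LYP-D3(BJ)/def2-SVP and allow 0.4 kcal/mol either way for the barrier at ωB97M-V/def2-TZVP: in the class itself that held for eight of ten or more of the steps. If nothing is added, this step's barrier at B3LYP-D3(BJ)/def2-SVP is 5.3 kcal/mol off the one at ωB97M-V/def2-TZVP; adding the median gives 28.1 kcal/mol and leaves 0.2 kcal/mol: within the allowance. This step is itself among the 119 steps counted.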